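`C[C:3](C)=[CH:7]F.N#Cc1ccc([C:6](=[O:8])[O:10][OH:9])cc1`

On the alkene, C3 carries two methyl groups, while C7 carries one fluorine and one hydrogen, so the two ends of the double bond bear different groups. On the oxidant, C6 stands on a benzene ring with a cyano group on the opposite ring carbon. C6 also holds the carbonyl oxygen O8 and the peroxy oxygen O10, and O10 is joined to O9, which carries H9. The whole step, as drawn, is `C[C:3](C)=[CH:7]F.N#Cc1ccc([C:6](=[O:8])[O:10][OH:9])cc1>>C[C:3]1(C)[C@@H:7](F)[O:9]1.N#Cc1ccc([C:6]([OH:8])=[O:10])cc1`.

The step drawn here, read from left to right, is an epoxidation of an alkene by a peracid (the Prilezhaev reaction).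

The drawing tells us which bonds have to change. O9 leaves O10 and ends up bridging C3 and C7, so C3-O9 and C7-O9 form, while O9-O10 and O9-H9 break. H9 moves over to O8 in the same step, and H9-O8 forms. C3-C7 drops to a single bond. On the acid side, C6-O8 drops to a single bond and O10-C6 rises to a double bond. The product `CC1(C)O[C@@H]1F` holds a three-membered ring of two carbons and one oxygen.

A synthetic chemist has three practical questions here. How high is the barrier to this oxygen transfer, how far does that number differ from level to level, and what does the reaction energy come to? The saddle point and the minima on both sides were optimised at B3LYP-D3(BJ)/def2-SVP, and every other level here is a single point on those structures.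

What follows is electronic energy at B3LYP-D3(BJ)/def2-SVP in the gas phase, with each barrier counted from the separated molecules, wherever nothing else is named. Starting with the single point that shares its functional name with the geometry's level, with B3LYP-D3(BJ)/def2-SVP as the reference, B3LYP/6-31G(d)//B3LYP-D3(BJ)/def2-SVP gives a barrier, counted from the separated molecules, that is 3.0 kcal/mol higher, in electronic energy in the gas phase (this shift includes the effect of dropping the dispersion correction). Then comes the level with a different functional and a different basis set, and with B3LYP-D3(BJ)/def2-SVP as the reference, ωB97X-D/def2-TZVP//B3LYP-D3(BJ)/def2-SVP gives a barrier, counted from the separated molecules, that is 11.6 kcal/mol higher, in electronic energy in the gas phase.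

What are the barriers themselves? One set of structures, the saddle point and the minima on both sides as optimised at B3LYP-D3(BJ)/def2-SVP, gives a barrier in electronic energy above the separated molecules in the gas phase of 7.8 kcal/mol at B3LYP-D3(BJ)/def2-SVP, 10.8 kcal/mol at B3LYP/6-31G(d) and 19.4 kcal/mol at ωB97X-D/def2-TZVP.

Now the other end of the path, with the ring made and the acid `N#Cc1ccc(C(=O)O)cc1` formed. For the whole step, the geometry's own level has a -56.8 kcal/mol reaction energy at B3LYP-D3(BJ)/def2-SVP in the gas phase, in electronic energy, between the separate, relaxed molecules of the two sides. The first single-point level has a -54.7 kcal/mol reaction energy at B3LYP/6-31G(d)//B3LYP-D3(BJ)/def2-SVP in the gas phase, in electronic energy, between the separate, relaxed molecules of the two sides. The second single-point level puts the step at a -59.1 kcal/mol reaction energy at ωB97X-D/def2-TZVP//B3LYP-D3(BJ)/def2-SVP in the gas phase, in electronic energy, between the separate, relaxed molecules of the two sides.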